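`CC[S+:3]([CH2:9][CH3:1])[CH-:6]c1ccc([N+](=O)[O-])cc1`

On the sulfur S3 of `CC[S+:3]([CH2:9][CH3:1])[CH-:6]c1ccc([N+](=O)[O-])cc1` sit two ethyl groups and the carbon C6, and S3 bears the formal positive charge. C6 bears the formal negative charge, one hydrogen and a phenyl ring with a nitro group para to C6. In the ethyl group that takes part, the methylene carbon C9 is bonded to S3, and the methyl carbon C1 bears H1 among its three hydrogens. The reaction as drawn is `CC[S+:3]([CH2:9][CH3:1])[CH-:6]c1ccc([N+](=O)[O-])cc1>>[CH2:1]=[CH2:9].CC[S:3][CH2:6]c1ccc([N+](=O)[O-])cc1`. The step drawn here, read from left to right, is an alpha',beta elimination of a free sulfonium ylide over five centres, the ylide carbon taking the beta hydrogen, giving an alkene and a sulfide. The ylide carbon here is C6, and the beta hydrogen is H1 on C1. C6 and C9 are both bonded to S3, so the chain of reacting atoms runs from C6 through S3, C9 and C1 to H1. The H1-C1 bond breaks. The H1-C6 bond forms, joining H1 to the carbon that carries the nitrophenyl ring. The C9-S3 bond breaks, which parts the ethyl group from the sulfur. The C1-C9 bond rises to a double bond. On the right stand ethene, `[CH2:1]=[CH2:9]`, with C1 and C9 as its two methylene ends, and the neutral sulfide `CC[S:3][CH2:6]c1ccc([N+](=O)[O-])cc1`. S3 is neutral there with two carbon substituents, and C6 is a neutral methylene carbon bearing the former H1 and the nitrophenyl ring. The geometries come from B3LYP-D3(BJ)/def2-SVP; the barriers, electronic energies in the gas phase, count from the reactant at its lowest located minimum. Between B3LYP/def2-SVP and B3LYP-D3(BJ)/def2-SVP this step's barrier moves by -1.1 kcal/mol: from 17.7 kcal/mol to 16.6 kcal/mol. The median move among 62 steps of its class computed alike is +0.2 kcal/mol; between -0.9 kcal/mol and +0.8 kcal/mol fall eight of ten moves: this step lies under the lower end of that span. At +0.2 kcal/mol the class's median move adds little, so the allowance matters most; the barrier at B3LYP-D3(BJ)/def2-SVP of a next step computed alike is estimated by its barrier at B3LYP/def2-SVP with the class's median added, give or take 1.1 kcal/mol: eight of ten or more of the counted steps lay inside. By themselves this step's two barriers differ by 1.1 kcal/mol; with the median added the sum reads 17.9 kcal/mol and misses by 1.3 kcal/mol: outside the allowance; on this step the median added makes the miss larger, not smaller. This step belongs to the 62 steps counted. This step's barrier is better taken from ωB97M-V/def2-TZVP, which on the same geometries gives 26.0 kcal/mol.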